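Two bonds have to be cut in `COC(=O)[C@:5]12[C@@H](C=O)[C@H](C)[C@H:8]([CH:1]=[CH:4]1)[O:2][C:6]2=O>>COC(=O)[C:5]1=[CH:4][CH:1]=[CH:8][C@@H](C)[C@@H]1C=O.O=[C:6]=[O:2]`: C5-C6 breaks and C8-O2 breaks, and no new bond joins atoms that were apart. The starting material is one molecule, built on a carbon ring of six atoms. That ring runs from C5 through a carbon with an aldehyde group and a carbon with a methyl group to C8, then on through C1 and C4 back to C5, with C1 and C4 joined by the one carbon-carbon double bond of the starting material. Another path links C5 to C8: C5 is attached to the carbonyl carbon C6, C6 to O2, and O2 to C8. C5 also carries a methyl ester group, and C8 carries a hydrogen. What is new in the ring product is a pair of carbon-carbon double bonds: C5-C4 rises to a double bond and C1-C8 rises to a double bond, while C4-C1 drops to a single bond. C5 now has three neighbours, and C8 has two ring carbons and its hydrogen. C6 and O2 leave as the second product, carbon dioxide, in which O2-C6 rises to a double bond.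

For this reaction's class there is a card (the numbers of one class's reactions, counted together), made from 42 reactions that we computed ourselves; as drawn, each is a retro-Diels-Alder loss of carbon dioxide from the bicyclic adduct of a 2-pyrone and an alkene; all of them start from the adduct of a 2-pyrone and an (E)-1,2-disubstituted alkene. Energies are electronic energies at ωB97M-V/def2-TZVP//B3LYP-D3(BJ)/def2-SVP in the gas phase; a barrier counts from the minimum at the reactant end of the path. From 35.5 kcal/mol to 39.2 kcal/mol run the middle eight tenths of the card's barriers; the median of all is 38.3 kcal/mol. For a member left out, the estimate by the others' median lies 1.2 kcal/mol from its calculated barrier on the mean; it comes within two kcal/mol for 76% of the members. Left out in its turn, this reaction is given 38.3 kcal/mol. This reaction's own calculation finds a barrier of 35.4 kcal/mol. Against the card's middle eight tenths this barrier lies at the span's lower edge, within 0.1 kcal/mol of that end. The estimate came out 2.9 kcal/mol too high, a miss larger than the card's mean error of 1.2 kcal/mol. At the saddle point, in eight of ten of the card's reactions C5-C6 measures between 1.77 Å and 1.89 Å; the card's estimate is 1.79 Å, the calculated length 1.84 Å; in eight of ten of the card's reactions C8-O2 measures between 2.08 Å and 2.22 Å; the card's estimate is 2.18 Å, the calculated length 2.12 Å.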